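Read from the drawing, `C=C/[CH:9]=[N+:3](/C)[CH2-:7].C[Se][CH:5]=[CH2:2]>>C=C[C@H:9]1[N:3](C)[CH2:7][CH2:2][C@@H:5]1[Se]C`, the reacting atoms carry these groups: C9 bears a vinyl group and one hydrogen, N3 bears a methyl group, C7 bears two hydrogens, C5 bears a methylselenyl group and one hydrogen, and C2 is a bare methylene end. As drawn, from left to right, this step is a 1,3-dipolar cycloaddition of an azomethine ylide to an alkene.

The ylide, `C=C/[CH:9]=[N+:3](\[CH2-:7])C`, is an open chain of three reacting atoms: C9 is double-bonded to N3, N3 holds the formal positive charge, and C7 holds the formal negative charge. Its vinyl group puts a carbon-carbon double bond directly on C9. The alkene, `[CH2:2]=[CH:5][Se]C`, brings two reacting atoms: C5 and C2 are joined by a double bond, and selenium stands directly on C5, with a methyl group as its other substituent.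

Two bonds form. C9-C5 joins the vinyl-bearing carbon of the ylide to the selenium-bearing carbon of the alkene, and C7-C2 joins the two methylene ends. C9-N3 drops to a single bond, and C5-C2 drops to a single bond. N3 and C7 are joined by a single bond on both sides of the arrow as drawn. The transition state is endo, and at this saddle point the reacting atoms form a ring of five atoms.

New in `C=C[C@@H:9]1[C@@H:5]([Se]C)[CH2:2][CH2:7][N:3]1C` is a saturated ring of one nitrogen and four carbons, closed by the two new bonds. N3 is now a neutral nitrogen carrying its methyl group, C7 and C2 are neighbouring ring methylenes, and C9 and C5 are neighbouring stereocentres carrying the vinyl group and the methylselenyl group.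

Barriers from the complex of the two partners, in electronic energy, in the gas phase, on geometries optimised at B3LYP-D3(BJ)/def2-SVP. Counted from the separated molecules this step's barrier at B3LYP-D3(BJ)/def2-SVP is negative, -3.6 kcal/mol: the two first bind to a complex 6.1 kcal/mol below them, and the saddle point still lies below where they started; so the barriers here count from that complex. Keep basis-set superposition in mind: with a double-zeta basis, partners that sit close use each other's basis functions, so the complex and the saddle point both come out a few kcal/mol too low relative to the separated molecules. This step's barrier is 2.5 kcal/mol at B3LYP-D3(BJ)/def2-SVP and 3.6 kcal/mol at ωB97M-V/def2-TZVP: it moves by +1.1 kcal/mol. In its class, 308 steps computed alike, the same change comes to +1.5 kcal/mol in the median and to between +0.4 kcal/mol and +2.5 kcal/mol in eight of ten: this step lies inside that span. For a next step of this class computed alike: add the class's median to the barrier at B3LYP-D3(BJ)/def2-SVP and allow for 1.1 kcal/mol: in eight of ten or more of these steps the sum lay that near the barrier at ωB97M-V/def2-TZVP. This step's own sum, 4.0 kcal/mol, misses its barrier at ωB97M-V/def2-TZVP by 0.4 kcal/mol: within the allowance; taken as it is, the barrier at B3LYP-D3(BJ)/def2-SVP misses that at ωB97M-V/def2-TZVP by 1.1 kcal/mol; this step is itself among the 308 steps counted.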